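`C[C:5]#[N+:9][CH-:6][C:1](Oc1ccccc1)=[C:7](C)[CH3:8]`

What does trading a phenoxy group for an ethoxycarbonyl group on C1 do to a hydrogen that has to travel from C8 to C5?

Start with the phenoxy member, drawn with its reacting atoms labelled: `C[C:5]#[N+:9][CH-:6][C:1](Oc1ccccc1)=[C:7](C)[CH3:8]>>C/[CH:5]=[N:9]/[CH:6]=[C:1](/Oc1ccccc1)[C:7](C)=[CH2:8]`. Now put the ethoxycarbonyl member beside it: `CCOC(=O)[C:1]([CH-:6][N+:9]#[C:5]C)=[C:7](C)[CH3:8]>>CCOC(=O)/[C:1](=[CH:6]/[N:9]=[CH:5]/C)[C:7](C)=[CH2:8]`. Read each from left to right. H8 leaves the methyl carbon C8 and lands on C5, the carbon at the end of the triple bond to N9. You see one bond form, H8-C5, and one break, H8-C8. Along the chain, C8-C7 rises to a double bond, C7-C1 drops to a single bond, C1-C6 rises to a double bond and N9-C5 drops from a triple to a double bond. C5 carries a methyl group in both molecules, and C7 carries C8 and a second methyl group in both.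

Where does the varied group sit? On C1, which is an atom of neither H8-C8 nor H8-C5. C7 lies between C1 and C8, while C6 and N9 lie between C1 and C5. The group stands on the chain joining the carbon that gives up the hydrogen to the carbon that receives it.

That leaves you two questions. Does a group out there touch the barrier at all? And does it show in how far the hydrogen has travelled at the transition state?

Take the barrier, and fix the convention: here the level is ωB97M-V/def2-TZVP//B3LYP-D3(BJ)/def2-SVP in the gas phase, energies are told in electronic energy and a barrier is measured from the reactant at its lowest located minimum, save where something else is named. In the calculation, going from the phenoxy member to the ethoxycarbonyl member lowers the barrier in electronic energy above the reactant at its lowest located minimum at ωB97M-V/def2-TZVP//B3LYP-D3(BJ)/def2-SVP in the gas phase by 4.1 kcal/mol, from 15.9 kcal/mol to 11.8 kcal/mol.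

Now go to each transition state. Charges are IAO charges and bond orders are Wiberg bond orders in the IAO basis, at B3LYP-D3(BJ)/def2-SVP. C7 alone separates C8 from C1. The bond to ask about next is H8-C8: has it come as far as H8-C5 has? At the transition state of the phenoxy member, H8-C8 and H8-C5 are about equally far along. And with ethoxycarbonyl on C1? H8-C8 and H8-C5 are about equally far along at the transition state of the ethoxycarbonyl member.

Now compare the two members directly, charges included: the two members are about the same in the share of its change in bond order that H8-C5 has made, the share of its change in bond order that H8-C8 has made, the charge on H8, the charge on C8 and the charge on C5, all at the transition state.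

Where does the step end? Once H8 has arrived, the reaction energy in electronic energy between the reactant and the product, each at its lowest located minimum at ωB97M-V/def2-TZVP//B3LYP-D3(BJ)/def2-SVP in the gas phase for the phenoxy member, -25.8 kcal/mol, is higher than that for the ethoxycarbonyl member, -27.5 kcal/mol.

Finally, set the two barriers you already have beside those from the method behind the geometries: the barrier in electronic energy above the reactant at its lowest located minimum at B3LYP-D3(BJ)/def2-SVP in the gas phase for the phenoxy member, 13.4 kcal/mol, is higher than that for the ethoxycarbonyl member, 8.5 kcal/mol.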